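At the reactant end of the path lies `N#CC[N+:1]([B-:9](F)(F)[CH2:2][CH:8]=[CH2:3])=[CH2:6]`. Its boron atom B9 carries two fluorine atoms, the methylene carbon C2 of the allyl group and the nitrogen atom N1. C2 is joined to C8, and C8 is joined to the terminal carbon C3 by a double bond. N1 carries the cyanomethyl group and stands in a double bond to the methylene carbon C6. The formal charges are plus on N1 and minus on B9.

The structure drawn at the other end of the step is `N#CC[N:1]([B:9](F)F)[CH2:6][CH2:3][CH:8]=[CH2:2]`. The step drawn here, read from left to right, is a transfer of the allyl group from boron to the imine carbon within the adduct of an allylborane with an imine, over a ring of six, giving an aminoborane.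

Laying the two drawings side by side, C3-C6 forms and C2-B9 breaks. C3-C8 drops to a single bond, C8-C2 rises to a double bond, and N1-C6 drops to a single bond. In the drawn product B9 carries the two fluorine atoms and N1, C6 is bonded to C3, and C8 and C2 make up the terminal double bond. Neither N1 nor B9 bears a formal charge there. In the reactant C6, N1, B9, C2, C8 and C3 stand in one chain, and C3 and C6 are its two ends.

The path itself comes next, with its energies and bond orders. Unless something else is named, an energy here is an electronic energy at B3LYP-D3(BJ)/def2-SVP in the gas phase and a barrier is counted from the minimum at the reactant end of the path. The bond orders are of Wiberg's kind, in the IAO basis and the charges are IAO charges. The two bonds to look at are C3-C6 and C2-B9. 3% of the way along the stretch of the path in which the bonds change, the electronic energy at B3LYP-D3(BJ)/def2-SVP in the gas phase lies 1.8 kcal/mol above the minimum at the reactant end of the path; C3-C6 measures 2.80 Å (bond order 0.08), C2-B9 measures 1.66 Å (0.82).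

Where does the transition state lie? 45% of the stretch of the path in which the bonds change lies before the transition state.

How far have the bond changes come there? Judged by how far the bond changes have come at the transition state, 36% on average (under 40% early, over 60% late), the transition state is early; the per cent of the stretch says where it lies on the way, which is another measure.

The six reacting atoms form a ring at the transition state, and its shape is a boat. The path runs in one stage. C3-C6 and C2-B9 are again the bonds to look at. 45% of the way along the stretch of the path in which the bonds change, the electronic energy at B3LYP-D3(BJ)/def2-SVP in the gas phase lies 6.9 kcal/mol above the minimum at the reactant end of the path; C3-C6 measures 2.14 Å (bond order 0.43), C2-B9 measures 1.82 Å (0.60). The path goes on beyond the point at 45% of that stretch: the energy there is still 36.2 kcal/mol above the minimum at the product end of the path. The calculation gives a reaction energy of -29.3 kcal/mol between the minima at the two ends of the path, in electronic energy at B3LYP-D3(BJ)/def2-SVP in the gas phase.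

How high is the barrier of the step? In the calculation the step has a 6.9 kcal/mol barrier above the minimum at the reactant end of the path, in electronic energy at B3LYP-D3(BJ)/def2-SVP in the gas phase. Beside it stands a 10.7 kcal/mol barrier above the minimum at the reactant end of the path, in electronic energy at ωB97M-V/def2-TZVP//B3LYP-D3(BJ)/def2-SVP in the gas phase.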